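The 3-furyl member: `Fc1ccc([C:4]#[N+:2][CH2-:3])cc1.C[C:5]#[C:9]c1ccoc1>>C[C:5]1=[C:9](c2ccoc2)[CH2:3][N:2]=[C:4]1c1ccc(F)cc1`

The 2-furyl member: `Fc1ccc([C:4]#[N+:2][CH2-:3])cc1.C[C:5]#[C:9]c1ccco1>>C[C:5]1=[C:9](c2ccco2)[CH2:3][N:2]=[C:4]1c1ccc(F)cc1`

Each of the two reactions drawn here, read from left to right, is a 1,3-dipolar cycloaddition of a nitrile ylide to an alkyne.

The single change between the two structures is the way the furan ring is attached to C9. In the 2-furyl member C9 is bonded to the ring carbon directly next to the ring oxygen; in the 3-furyl member C9 is bonded to a ring carbon with one carbon between it and that oxygen. This group sits right on a reacting atom, C9, which takes a new bond. Everything else is common to both members. The nitrile ylide is a chain of three atoms, C4, N2 and C3. C4 carries a benzene ring with fluorine opposite the attachment point and is triple-bonded to N2; N2 has the formal plus charge; C3 is a methylene end with the formal minus charge. The alkyne has C5 and C9 joined by the triple bond, with a methyl group on C5. Two bonds form: C4-C5 and C3-C9. As drawn, none breaks. C5-C9, triple in the alkyne, is drawn double in the product, and the link between C4 and N2, triple in the ylide, is drawn double too. The furan ring and the fluorinated benzene ring keep their bonds as drawn. Each product has a five-membered ring with one nitrogen in it and no formal charges. Going round that ring: C3, now a ring methylene, N2, C4, C5, C9.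

No lower barrier is named where the two lie within 1.0 kcal/mol; both members' barriers are counted from the separated molecules; the kind of energy and the level stay the same throughout: electronic energy, at B3LYP-D3(BJ)/def2-SVP; both media are asked on one set of geometries, optimised in the gas phase. In the gas phase one finds a barrier of 8.4 kcal/mol for the 3-furyl member and of 5.5 kcal/mol for the 2-furyl member, a gap of 2.9 kcal/mol with the 2-furyl member as the lower. The 3-furyl member's barrier stands at 9.4 kcal/mol and the 2-furyl member's at 6.5 kcal/mol in a conductor-like polarizable continuum model of toluene; between the two lies a gap of 2.9 kcal/mol, the 2-furyl member being the lower. Between the gas phase and the conductor-like model of toluene the two barriers move by +1.0 kcal/mol (the 3-furyl member) and +1.0 kcal/mol (the 2-furyl member): taken as the 2-furyl member's barrier less the 3-furyl member's, the gap is -2.9 kcal/mol before the change and after, no move to the tenth. Among 136 counted pairs that 153 reactions of the class form, barriers move by 1.0 kcal/mol in the median, gaps by 0.3 kcal/mol, each taken without its sign; in eight of ten pairs the gap moves by 0.5 kcal/mol at most; 99 of the pairs have a gap that is called in the gas phase: in the conductor-like model of toluene the order is kept in 94 of these, turned round in none and too close to call in 5; this pair is among those counted. Should a further pair of this class come up, the gap in the gas phase carries over to the conductor-like model of toluene as it is, within 0.5 kcal/mol in eight cases of ten; a barrier by itself moves by 1.0 kcal/mol in the median, at least twice as far as a gap (0.3 kcal/mol); these numbers are on the change of medium alone, not on how true the continuum model is. Here the gap moves by 0.0 kcal/mol and so lies within the 0.5 kcal/mol that eight of ten keep; the 2-furyl member has the lower barrier in the gas phase and in the conductor-like model of toluene alike: the order holds.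

How often such an estimate holds was counted on some computed cases of the class; for further cases it may hold less often.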